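The bonds to be made and broken are read from `COc1cccc([C:3]#[N+:6][CH-:4]/[C:1](C)=[N:8]/C)c1>>COc1cccc(-[c:3]2[n:8](C)[c:1](C)[cH:4][n:6]2)c1`. C3-N8 forms, and no bond breaks. The step drawn here, read from left to right, is a ring closure of a C-imidoyl nitrile ylide to an imidazole.

In the open-chain reactant, C3 carries the methoxy-substituted benzene ring and stands in a triple bond to N6, which bears the positive charge. C4, between N6 and C1, bears the negative charge. C1 carries a methyl group and is double-bonded to N8, which carries a methyl group of its own. In the product, C3, N8, C1, C4 and N6 make up a ring of five atoms. As drawn, C1-N8 drops to a single bond, C4-C1 rises to a double bond and C3-N6 drops to a double bond.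

The saddle point and the minima on both sides were optimised at B3LYP-D3(BJ)/def2-SVP in the gas phase, and every other level here is a single point on those geometries. How high is the barrier to closing C3-N8, and how far does that number differ from one level to the next? What energy separates the two sides at each level?

The level is B3LYP-D3(BJ)/def2-SVP in the gas phase and the energies are given in electronic energy, unless something else is named; a barrier is counted from the reactant at its lowest located minimum. The geometry's own level gives a barrier of 1.3 kcal/mol in electronic energy above the reactant at its lowest located minimum at B3LYP-D3(BJ)/def2-SVP in the gas phase. The first single point gives a barrier of 1.9 kcal/mol in electronic energy above the reactant at its lowest located minimum at B3LYP/def2-SVP//B3LYP-D3(BJ)/def2-SVP in the gas phase. The next, with a second functional on that basis set, comes to a barrier of 1.9 kcal/mol in electronic energy above the reactant at its lowest located minimum at ωB97X-D/def2-SVP//B3LYP-D3(BJ)/def2-SVP in the gas phase. The last single point, with a third functional and another basis set, gives a barrier of 1.8 kcal/mol in electronic energy above the reactant at its lowest located minimum at ωB97M-V/def2-TZVP//B3LYP-D3(BJ)/def2-SVP in the gas phase.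

Now the reaction energies. The geometry's own level gives a reaction energy of -60.3 kcal/mol in electronic energy between the separate, relaxed molecules of the two sides at B3LYP-D3(BJ)/def2-SVP in the gas phase. In the same order, the single points start with a reaction energy of -58.6 kcal/mol in electronic energy between the separate, relaxed molecules of the two sides at B3LYP/def2-SVP//B3LYP-D3(BJ)/def2-SVP in the gas phase. Next comes a reaction energy of -68.8 kcal/mol in electronic energy between the separate, relaxed molecules of the two sides at ωB97X-D/def2-SVP//B3LYP-D3(BJ)/def2-SVP in the gas phase. The last of them gives a reaction energy of -67.0 kcal/mol in electronic energy between the separate, relaxed molecules of the two sides at ωB97M-V/def2-TZVP//B3LYP-D3(BJ)/def2-SVP in the gas phase.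

What remains is the size of each shift in the barrier. The dispersion term has a figure of its own: at B3LYP-D3(BJ)/def2-SVP, in electronic energy, the D3(BJ) dispersion term moves the barrier, counted from the reactant at its lowest located minimum, by 0.6 kcal/mol, which counts as about the same. For the second functional, going from B3LYP-D3(BJ)/def2-SVP to ωB97X-D/def2-SVP//B3LYP-D3(BJ)/def2-SVP, in electronic energy in the gas phase, moves the barrier, counted from the reactant at its lowest located minimum, by 0.6 kcal/mol, which counts as about the same. For the third, going from B3LYP-D3(BJ)/def2-SVP to ωB97M-V/def2-TZVP//B3LYP-D3(BJ)/def2-SVP, in electronic energy in the gas phase, moves the barrier, counted from the reactant at its lowest located minimum, by 0.5 kcal/mol, which counts as about the same.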